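In `CC(=C[C@@H]1C(C)(C)[C@@H]1C(O[C@@H]1CC(=O)C(C[CH:6]=[CH2:2])=C1C)=O)C.C1C([C:3]#[N+:1][O-:4])CCCC1>>[C@H]1([C@@H](C1(C)C)C=C(C)C)C(O[C@H]1C(=C(C[C@H:6]2[CH2:2][C:3](C3CCCCC3)=[N:1][O:4]2)C(=O)C1)C)=O`. I have to make C2-C3 and C6-O4. Nothing drawn breaks outright. C2-C6 falls to a single bond. C3-N1 moves from a triple bond to a double bond. N1-O4 is drawn single on both sides, with formal charges on N1 and O4 in the reactant and none in the product.

This is a cycloaddition of a nitrile oxide to a terminal alkene.

Now the neighbours. C3 carries the cyclohexyl ring. C2 is the terminal methylene. C6 carries one hydrogen and a methylene group, and that methylene ties it to the five-membered ring with the ketone. No reacting atom bears the ester or the cyclopropane ring. The substrate holds other carbon-carbon double bonds, and the drawing leaves them untouched. The product has a new five-membered ring with one oxygen and one nitrogen in it.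

I write down what is open. What do the two new bonds look like at the transition state? Which partner gives electrons? What is the barrier? Where does the step come out? The origin of both energies and geometries is a neural network potential named OrbMol v2. The potential imitates ωB97M-V/def2-TZVPD. A small network taught on similar steps at the potential's target DFT level corrected both geometries and energies.

Lengths come first for me. The optimised transition state has C2-C3 measuring 2.12 Å and C6-O4 at 2.35 Å. Beside that picture I set the product, with C2-C3 measuring 1.50 Å at the product end of the path and C6-O4 measuring 1.45 Å at the end of the path.

Now I want bond orders. I read them this way: charges and Wiberg bond orders are from GFN2-xTB. Which of the two new bonds has come further? The saddle point shows a C2-C3 bond order of 0.29 in the transition state and a C6-O4 bond order of 0.19. I turn to the bonds present in the reactants. There I find a C2-C6 bond order of 1.68 in the transition state, a C3-N1 bond order of 2.09 and an N1-O4 bond order of 1.36.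

Next, the electrons. Which one gives, the substrate or the cyclohexyl nitrile oxide? The substrate has given up electron density at the saddle point, and the cyclohexyl nitrile oxide has taken up electron density at the saddle point.

I move on to the energy.

The measure is gas-phase electronic energy, from the separate molecules.

How high is the climb? The computation finds a 9.4 kcal/mol barrier for this step. Where does the step come out? I note a -52.2 kcal/mol reaction energy between the separated, relaxed molecules of both sides. The path started from one initial conformer.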